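`C=[CH:6][C@@H:9](O)[C@H:8](N)[CH:3]=O`

Student: If a paper quotes a barrier for this fragmentation, how far does that number depend on the level at which it was evaluated?

Tutor: Begin with the ring in which the bonds change. At the saddle point the reacting atoms C3, C8, C9 and C6 form a ring of four atoms. Now read the reactant, `C=[CH:6][C@@H:9](O)[C@H:8](N)[CH:3]=O`. C9 carries the hydroxyl group and the vinyl carbon C6. Its neighbour C8 carries the amino group and the aldehyde carbon C3. The products are `N/[CH:8]=[CH:9]/O` and `C=[CH:6][CH:3]=O`. To get there, C9-C6 breaks and C8-C3 breaks, while C3-C6 forms as the new bond that joins the vinyl group to the aldehyde carbon. The bond C9-C8 rises to a double bond, and it stays behind in the fragment that keeps both the nitrogen and the hydroxyl oxygen. The whole step is `C=[CH:6][C@@H:9](O)[C@H:8](N)[CH:3]=O>>N/[CH:8]=[CH:9]/O.C=[CH:6][CH:3]=O`.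

The saddle point and the minima on both sides of it were optimised at B3LYP-D3(BJ)/def2-SVP. Each of the other levels is a single point on those same structures. That leaves three questions open. How high is the climb at the level of the optimisation? What does leaving out the dispersion correction do to it? What does the other level do to it?

Before any energy, one convention: what follows is electronic energy at B3LYP-D3(BJ)/def2-SVP in the gas phase wherever nothing else is named, with each barrier counted from the minimum at the reactant end of the path.

Take the shifts ahead of the barriers. For the nearest relative in name, going from B3LYP-D3(BJ)/def2-SVP to B3LYP/def2-SVP//B3LYP-D3(BJ)/def2-SVP, in electronic energy in the gas phase, moves the barrier, counted from the minimum at the reactant end of the path, by 0.6 kcal/mol, which counts as about the same. For the remaining level, going from B3LYP-D3(BJ)/def2-SVP to ωB97M-V/def2-TZVP//B3LYP-D3(BJ)/def2-SVP, in electronic energy in the gas phase, raises the barrier, counted from the minimum at the reactant end of the path, by 4.5 kcal/mol.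

Now the barriers themselves, in the same order of levels. For the optimisation's own level the calculation finds a 69.0 kcal/mol barrier in electronic energy above the minimum at the reactant end of the path at B3LYP-D3(BJ)/def2-SVP in the gas phase. The single point on these structures yields a 69.6 kcal/mol barrier in electronic energy above the minimum at the reactant end of the path at B3LYP/def2-SVP//B3LYP-D3(BJ)/def2-SVP in the gas phase. The last evaluation comes out as a 73.6 kcal/mol barrier in electronic energy above the minimum at the reactant end of the path at ωB97M-V/def2-TZVP//B3LYP-D3(BJ)/def2-SVP in the gas phase.

The reaction energies get a paragraph of their own. The energy difference between the two ends of the path is a reaction energy in electronic energy between the minima at the two ends of the path at B3LYP-D3(BJ)/def2-SVP in the gas phase that comes to 14.2 kcal/mol. Next stands a reaction energy in electronic energy between the minima at the two ends of the path at B3LYP/def2-SVP//B3LYP-D3(BJ)/def2-SVP in the gas phase that comes to 14.0 kcal/mol. The third evaluation has a reaction energy in electronic energy between the minima at the two ends of the path at ωB97M-V/def2-TZVP//B3LYP-D3(BJ)/def2-SVP in the gas phase that comes to 19.8 kcal/mol.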